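What do the structures of this ring and of its two products tell me about which bonds change?

Here are the structures with the reacting atoms labelled, and the groups on and next to those atoms can be read straight off them: `O=[C:2]1[CH2:9][C:7](c2cc(F)cc(F)c2)=[C:5](C(F)(F)F)[CH2:8][O:3]1>>O=[C:2]=[O:3].Fc1cc(F)cc([C:7](=[CH2:9])[C:5](C(F)(F)F)=[CH2:8])c1`.

The step drawn here, read from left to right, is a retro-hetero-Diels-Alder loss of carbon dioxide from a 3,6-dihydro-2-pyranone to a diene.

Take the reactant `O=[C:2]1[CH2:9][C:7](c2cc(F)cc(F)c2)=[C:5](C(F)(F)F)[CH2:8][O:3]1` atom by atom. It has a ring of six atoms: C2, C9, C7, C5, C8 and O3. C2 is a carbonyl carbon, with its outer oxygen on it and with the ring oxygen O3 and the methylene carbon C9 as its other two neighbours. C9 carries two hydrogens and links C2 to C7. C7 bears a difluorophenyl group, with the two fluorines meta to the point of attachment, and the ring's double bond joins it to C5. C5 bears the trifluoromethyl group. C8 is the second methylene carbon, and it links C5 to O3.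

Two single bonds of the ring break: C9-C2 and C8-O3. C2 and O3, with the carbonyl oxygen, leave as carbon dioxide `O=[C:2]=[O:3]`, in which O3-C2 rises to a double bond. The other four ring atoms make up the diene `[CH2:9]=[C:7]([C:5](=[CH2:8])C(F)(F)F)c1cc(F)cc(F)c1`, where C9-C7 rises to a double bond, C5-C8 rises to a double bond, and C7-C5 drops to a single bond.

The structures are the gas-phase ones throughout, and a solvent model is laid on them in single-point calculations; every barrier is taken from the reactant at its lowest located minimum; barriers are told in electronic energy, at B3LYP-D3(BJ)/def2-SVP. This step has a barrier of 38.5 kcal/mol in the gas phase and one of 37.9 kcal/mol in a conductor-like polarizable continuum model of acetonitrile; the shift with the change of medium is -0.6 kcal/mol. With 493 steps of this class counted, eight of ten shifts lie from -4.2 kcal/mol to -0.8 kcal/mol, around a median of -2.4 kcal/mol; this step, itself counted, lies above that span. Turning to a further step of this class, to get the barrier in the conductor-like model of acetonitrile, take 2.4 kcal/mol off the one in the gas phase; the margin on that is 1.8 kcal/mol, the span's greatest distance from the median; the margin tells how well the one medium's barrier can stand in for the other's, nothing on the continuum model's accuracy; with 1.8 kcal/mol of margin on 2.4 kcal/mol, eight cases of ten share the sign of the shift, while its size runs from -4.2 kcal/mol to -0.8 kcal/mol. Taking this step as the case, 38.5 kcal/mol less 2.4 kcal/mol is 36.1 kcal/mol, and the calculation in the conductor-like model of acetonitrile has 37.9 kcal/mol; the two lie 1.8 kcal/mol apart, inside the margin; the barrier in the gas phase, left as it is, lies 0.6 kcal/mol from the value computed in the conductor-like model of acetonitrile: nearer than the rule's estimate; a step past the span's end nearer the median may still be inside the margin, which goes by the longer side.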